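Put yourself in the forecaster's seat. It could see the drawn structures, the bonds that change, the level and the medium; it could see no energy, no length and no charge from the calculation. Partner A is `[CH2:4]=[N+:2]([O-:8])c1ccccc1`, which bears N2, C4 and O8, and partner B is `FC(F)(F)[C:5]#[C:3]C(F)(F)F`, which bears C3 and C5.

What can you read off those drawings? C4 is a methylene end joined to N2 by a double bond, and N2 also carries O8 and a phenyl ring. In partner A, N2 bears a formal positive charge and O8 a formal negative one. C3 and C5 are linked by a triple bond, and each of them bears a trifluoromethyl group. What must happen? C4-C5 forms and O8-C3 forms, so a five-membered ring closes in the product. C4-N2 drops to a single bond, and the triple bond between C3 and C5 is left as a double bond in the ring.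

From there the reasoning began. The forecaster reasoned that the two trifluoromethyl groups made partner B strongly electron-poor, and that partner A would act as the electron-rich partner. It mistook C4 for the more nucleophilic end of partner A; in a nitrone like this one, that end is the oxygen. It expected the distance C4-C5 to come out shorter than O8-C3 at the transition state. The forecaster judged the step strongly downhill because two new sigma bonds would replace two pi bonds. It expected an early transition state, with both forming bonds still long. It reasoned that the trifluoromethyl groups should keep the electronic barrier low, but that locking the two partners into a ring would add a cost to the free-energy barrier counted from their complex.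

Now open the calculation. How many stages does the path have? The path has a single stage.

What do the two forming bonds look like at the saddle point? The optimised structure has C4-C5 measuring 2.29 Å at the transition state. The forecast of 2.18 Å for C4-C5 came out 0.11 Å too short, which counts as a hit. Turn to the carbon-oxygen bond, and you meet O8-C3 measuring 2.12 Å. The forecast of 2.32 Å for O8-C3 came out 0.20 Å too long. The guess that C4-C5 would be shorter than O8-C3 at the transition state did not hold. For scale, the finished ring has C4-C5 measuring 1.51 Å at the product end of the path and O8-C3 measuring 1.35 Å.

Lengths are one ruler, and bond orders are another. By bond order is meant the Wiberg bond order in the IAO basis, by charge the IAO charge, at B3LYP-D3(BJ)/def2-SVP. The bond order of C4-C5 at the transition state, 0.27, and that of O8-C3, 0.28, are about the same. Look also at the bonds that the partners bring with them: the saddle point has C4-N2 with a bond order of 1.43 at the transition state, C5-C3 with a bond order of 2.47 and N2-O8 with a bond order of 1.25. How much of the journey is that? C4-C5 has covered 25% of the way to its product bond order, and O8-C3 has covered 24% of the way to its product bond order. The two forming bonds have made 25% of their change in bond order on average, with a synchronicity of 0.96 at the transition state. At the transition state, C4-C5 and O8-C3 are about equally far along. Where on the path does the saddle point lie? The blind forecast that the transition state would be early holds: the transition state is early.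

Next, the electrons. Look at the frontier orbitals of the two partners: the calculation places the HOMO of partner A at -6.2 eV at B3LYP-D3(BJ)/def2-SVP and the LUMO of partner B at -1.3 eV at B3LYP-D3(BJ)/def2-SVP. The gap from the HOMO of partner A to the LUMO of partner B at B3LYP-D3(BJ)/def2-SVP, 4.9 eV, is smaller than the gap from the HOMO of partner B to the LUMO of partner A at B3LYP-D3(BJ)/def2-SVP, 8.0 eV. What happens to the charge on the way up? Partner A has given up 0.14 e of charge at the transition state, and partner B has taken up 0.14 e of charge at the transition state. Where can you see it on the atoms? On the oxygen of partner A you find -0.50 e on O8 at the reactant end of the path and -0.41 e on O8 at the transition state. On the carbon C5 of partner B you find -0.07 e on C5 at the reactant end of the path and -0.12 e on C5 at the transition state.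

Now for the energies. Barriers are counted from the complex of the two partners; unless something else is named they are given in free energy (harmonic, 1 M), in the gas phase, at ωB97M-V/def2-TZVP//B3LYP-D3(BJ)/def2-SVP. What does it cost to distort the two partners? The electronic distortion energy of partner A at B3LYP-D3(BJ)/def2-SVP in the gas phase, 6.5 kcal/mol, is smaller than that of partner B, 9.2 kcal/mol. Against that cost stands an electronic interaction energy of -21.6 kcal/mol between the two distorted partners at the transition state at B3LYP-D3(BJ)/def2-SVP in the gas phase. And the path from end to end? It closes with a reaction energy of -50.1 kcal/mol in free energy (harmonic, 1 M) between the minima at the two ends of the path at ωB97M-V/def2-TZVP//B3LYP-D3(BJ)/def2-SVP in the gas phase.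

That leaves the climb from the complex. On the geometries optimised at B3LYP-D3(BJ)/def2-SVP, the saddle point's and those of the minima on both sides, the barrier in free energy (harmonic, 1 M) above the complex of the two partners in the gas phase comes to 6.1 kcal/mol at B3LYP-D3(BJ)/def2-SVP, 6.9 kcal/mol at B3LYP/6-31G(d), 9.3 kcal/mol at M06-2X/def2-TZVP, 8.5 kcal/mol at ωB97X-D/6-311+G(d,p) and 8.3 kcal/mol at ωB97M-V/def2-TZVP. The blind forecast of 23.0 kcal/mol for the barrier in free energy (harmonic, 1 M) above the complex of the two partners at ωB97M-V/def2-TZVP//B3LYP-D3(BJ)/def2-SVP in the gas phase came out 14.7 kcal/mol too high.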